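`CO[C:8]1=[N:5][C@H:6](C2OCCO2)[CH2:7]1`

The question is what replacing the group on C6 of `CO[C:8]1=[N:5][C@H:6](C2OCCO2)[CH2:7]1` with the group on C6 of `COC1=N[C@H](C2CCC2)C1` does to the opening of the ring.

Both reactants are four-membered rings with a methoxy group on one ring carbon and the varied group on another. The labelled reaction of the first member is `CO[C:8]1=[N:5][C@H:6](C2OCCO2)[CH2:7]1>>CO[C:8](/[N:5]=[CH:6]/C1OCCO1)=[CH2:7]`. The methoxy group stands on C8, the varied group stands on C6, and C7 is the ring methylene between them. N5 completes the ring, bonded to both C8 and C6. In the step, C7-C6 breaks, C7-C8 rises to a double bond, N5-C6 rises to a double bond and C8-N5 drops to a single bond. The change therefore sits directly on a reacting atom, C6. In the first member the carbon bonded to C6 carries two ring oxygen atoms, and in the second member it belongs to a cyclobutyl ring.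

How high is the barrier in each member? How far has the breaking bond gone at each transition state? Where does each step end?

What follows is electronic energy at ωB97M-V/def2-TZVP on geometries from B3LYP-D3(BJ)/def2-SVP in the gas phase wherever nothing else is named, with each barrier counted from the reactant at its lowest located minimum. For the barriers, from the 1,3-dioxolan-2-yl member to the cyclobutyl member the barrier in electronic energy above the reactant at its lowest located minimum at ωB97M-V/def2-TZVP//B3LYP-D3(BJ)/def2-SVP in the gas phase goes down by 2.8 kcal/mol, from 41.4 kcal/mol to 38.6 kcal/mol.

Next come the two transition states. Bond orders are Wiberg bond orders in the IAO basis, at B3LYP-D3(BJ)/def2-SVP. As for the position along the path, the transition state is central in both members. C7-C6 is the breaking bond, and it ends on the atom that carries the changed group. How long is it in each saddle point, and what share of its change in bond order has it made? In the calculation, the two members are about the same in the C7-C6 distance and the share of its change in bond order that C7-C6 has made, all at the transition state.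

The step ends at `[CH2:7]=[C:8](/[N:5]=[CH:6]/C1OCCO1)OC` and `[CH2:7]=[C:8](/[N:5]=[CH:6]/C1CCC1)OC`, each a chain with the methoxy group on C8 and the varied group on C6. For these two products, the reaction energy in electronic energy between the separate, relaxed molecules of the two sides at ωB97M-V/def2-TZVP//B3LYP-D3(BJ)/def2-SVP in the gas phase for the cyclobutyl member, 4.7 kcal/mol, is lower than that for the 1,3-dioxolan-2-yl member, 9.1 kcal/mol.

Turning to the method that produced the geometries, the barrier in electronic energy above the reactant at its lowest located minimum at B3LYP-D3(BJ)/def2-SVP in the gas phase for the cyclobutyl member, 35.4 kcal/mol, is lower than that for the 1,3-dioxolan-2-yl member, 38.1 kcal/mol.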